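`O=c1o[cH:1][cH:3][cH:7][cH:5]1.CN(C)C(=O)[C:4]#[CH:6]`

C5-C4 and C1-C6 are the two bonds that have to be made in `O=c1o[cH:1][cH:3][cH:7][cH:5]1.CN(C)C(=O)[C:4]#[CH:6]>>CN(C)C(=O)[C:4]1=[CH:6][C@H:1]2OC(=O)[C@@H:5]1[CH:7]=[CH:3]2`. As drawn, from left to right, this step is a Diels-Alder reaction of a 2-pyrone with an alkyne.

What are the two molecules? The pyrone `O=c1o[cH:1][cH:3][cH:7][cH:5]1` is a six-membered ring of five carbons and one oxygen. Its unlabelled carbonyl carbon stands between the ring oxygen and C5, and the ring oxygen is also joined to C1. The four labelled ring carbons run in the order C1, C3, C7, C5, and each carries one hydrogen. Written with localised bonds, the ring has double bonds at C3-C1 and C5-C7. The alkyne `CN(C)C(=O)[C:4]#[CH:6]` has its triple bond at C4-C6. C4 carries the dimethylamide group through that group's carbonyl carbon, and C6 carries one hydrogen.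

Which ends meet? C5, the ring carbon next to the ring carbonyl, bonds to C4, the alkyne carbon with the dimethylamide group. C1, the ring carbon next to the ring oxygen, bonds to C6, the alkyne carbon with the hydrogen. Each new bond thus joins one end of the four-carbon chain of the pyrone to one end of the triple bond.

What becomes of the bonds between the reacting atoms? C5-C7 drops to a single bond, and C3-C1 drops to a single bond. C7-C3, drawn single in the pyrone, rises to a double bond. The triple bond C4-C6 ends as a double bond. The drawing breaks nothing outright: the ring oxygen and the ring carbonyl group stay where they were, between C1 and C5.

What does the product look like? It is `CN(C)C(=O)[C:4]1=[CH:6][C@H:1]2OC(=O)[C@@H:5]1[CH:7]=[CH:3]2`, a bicyclic molecule with C1 and C5 as its bridgeheads, each still with one hydrogen. Three bridges of two atoms each link these two carbons. One is C3 and C7, joined by a double bond. One is C6 and C4, joined by a double bond, with the dimethylamide group on C4. The third is the ring oxygen and the carbonyl carbon, with the oxygen on C1 and the carbonyl carbon on C5.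

At B3LYP-D3(BJ)/def2-SVP in the gas phase: electronic energies, counted from the complex of the two partners; a bond's progress is the share made of its change in Wiberg bond order between the path's two ends. The barrier comes to 25.9 kcal/mol, the reaction energy to -26.6 kcal/mol. The saddle point in numbers: C5-C4 2.36 Å (bond order 0.27) and C1-C6 2.09 Å (bond order 0.41).

34%: so far, on the mean, the two forming bonds have come at the saddle point; over 375 steps of the class, computed alike, the median is 33%, and the middle eight tenths run from 31% to 34%: this step lies at the upper edge of that span, within a point of its end. Up to a reaction energy of -32.2 kcal/mol, their median, these steps make up the more downhill half, with saddle points at a median of 32%; the other half at 34%: in this class the bonds have come less far at the saddle points of the more downhill steps; this step is of the less downhill half. Three classes computed alike, in the order of their median reaction energies, each with that median and with the median of how far the bonds have come at its saddle points: a loss of carbon dioxide from a dioxazolone to an isocyanate (the Lossen type), 259 steps: -46.1 kcal/mol, 45%; this step's class, 375 steps: -32.2 kcal/mol, 33%; an uncatalysed transfer of two hydrogens from an alcohol to a carbonyl group, 133 steps: +6.0 kcal/mol, 51%. In this step's class the bonds have come within 2 points of the class's median in eight of ten or more of the steps: so much to allow for on a next step of the class; less far the more downhill that next step is.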